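Notes to self on this step: `CCOC(=O)[C:6]#[N+:3][S-:8].Fc1ccc([CH:5]=[O:7])cc1>>CCOC(=O)[C:6]1=[N:3][S:8][C@H:5](c2ccc(F)cc2)[O:7]1`. On the left, C6 carries the ester group and is triple-bonded to N3, which has a formal plus charge, and S8 is bonded to N3 at the end of the chain with a formal minus charge. In the other molecule, C5 is the aldehyde carbon, holding one hydrogen and the para-fluorophenyl ring, and it is double-bonded to O7. Two bonds form, C6-O7 and S8-C5, so a five-membered ring closes from C6, N3, S8, C5 and O7. O7-C5 drops to a single bond. C6-N3 is drawn as a double bond in the product, with the ester group still on C6 and the aromatic ring still on C5.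

As drawn, from left to right, this step is a 1,3-dipolar cycloaddition of a nitrile sulfide to a carbonyl group.

The saddle point and the minima on both sides were optimised at B3LYP-D3(BJ)/def2-SVP, and each further level here is a single point on those structures. Open for me: how high is the barrier at the geometry's own level? How large is the shift at each other level, and in which direction? And what does the reaction energy come to each time?

Here the level is B3LYP-D3(BJ)/def2-SVP in the gas phase, energies are told in electronic energy and a barrier is measured from the separated molecules, save where something else is named. My starting point for the climb is a barrier of 2.6 kcal/mol at B3LYP-D3(BJ)/def2-SVP in the gas phase, in electronic energy, above the separated molecules. Across the whole step the calculation has a reaction energy of -28.8 kcal/mol at B3LYP-D3(BJ)/def2-SVP in the gas phase, in electronic energy, between the separate, relaxed molecules of the two sides.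

Now keep the functional and change the basis set. That single point yields a barrier of 5.8 kcal/mol at B3LYP-D3(BJ)/def2-TZVP//B3LYP-D3(BJ)/def2-SVP in the gas phase, in electronic energy, above the separated molecules. For the step as a whole it has a reaction energy of -26.2 kcal/mol at B3LYP-D3(BJ)/def2-TZVP//B3LYP-D3(BJ)/def2-SVP in the gas phase, in electronic energy, between the separate, relaxed molecules of the two sides. Set against B3LYP-D3(BJ)/def2-SVP, B3LYP-D3(BJ)/def2-TZVP//B3LYP-D3(BJ)/def2-SVP raises the barrier, counted from the separated molecules, by 3.2 kcal/mol; both barriers are in electronic energy in the gas phase.

Next comes a different functional, with two basis sets in turn. The first pairing brings a barrier of 6.0 kcal/mol at M06-2X/6-31G(d)//B3LYP-D3(BJ)/def2-SVP in the gas phase, in electronic energy, above the separated molecules. The ring closure then carries a reaction energy of -37.2 kcal/mol at M06-2X/6-31G(d)//B3LYP-D3(BJ)/def2-SVP in the gas phase, in electronic energy, between the separate, relaxed molecules of the two sides. Set against B3LYP-D3(BJ)/def2-SVP, M06-2X/6-31G(d)//B3LYP-D3(BJ)/def2-SVP raises the barrier, counted from the separated molecules, by 3.4 kcal/mol; both barriers are in electronic energy in the gas phase.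

On to the second pairing, which brings a barrier of 8.2 kcal/mol at M06-2X/def2-TZVP//B3LYP-D3(BJ)/def2-SVP in the gas phase, in electronic energy, above the separated molecules. Its figure for the ring closure is a reaction energy of -34.7 kcal/mol at M06-2X/def2-TZVP//B3LYP-D3(BJ)/def2-SVP in the gas phase, in electronic energy, between the separate, relaxed molecules of the two sides. Set against B3LYP-D3(BJ)/def2-SVP, M06-2X/def2-TZVP//B3LYP-D3(BJ)/def2-SVP raises the barrier, counted from the separated molecules, by 5.6 kcal/mol; both barriers are in electronic energy in the gas phase.

Two further functionals remain, both with one basis set. The first of them has a barrier of 4.5 kcal/mol at PBE0-D3(BJ)/def2-TZVP//B3LYP-D3(BJ)/def2-SVP in the gas phase, in electronic energy, above the separated molecules. Beside that barrier I note a reaction energy of -36.5 kcal/mol at PBE0-D3(BJ)/def2-TZVP//B3LYP-D3(BJ)/def2-SVP in the gas phase, in electronic energy, between the separate, relaxed molecules of the two sides. Set against B3LYP-D3(BJ)/def2-SVP, PBE0-D3(BJ)/def2-TZVP//B3LYP-D3(BJ)/def2-SVP raises the barrier, counted from the separated molecules, by 1.9 kcal/mol; both barriers are in electronic energy in the gas phase.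

The last single point has a barrier of 9.5 kcal/mol at ωB97X-D/def2-TZVP//B3LYP-D3(BJ)/def2-SVP in the gas phase, in electronic energy, above the separated molecules. For the ring closure I note a reaction energy of -33.6 kcal/mol at ωB97X-D/def2-TZVP//B3LYP-D3(BJ)/def2-SVP in the gas phase, in electronic energy, between the separate, relaxed molecules of the two sides. Set against B3LYP-D3(BJ)/def2-SVP, ωB97X-D/def2-TZVP//B3LYP-D3(BJ)/def2-SVP raises the barrier, counted from the separated molecules, by 6.9 kcal/mol; both barriers are in electronic energy in the gas phase.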